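`[Rh+2:2]<-1<-2<-3<-4(<-[n:4]5c(ncc6ccc(nc56)C)-c5cccc([cH:5]5)C)(<-[cH]5[cH]4[cH]1[cH]2[cH-]53)[O:1]C(C)=[O:6]`

What stays the same on both sides of this step: N4 keeps its hold on Rh2, the fused pyrimidine and pyridine rings keep their methyl group, and the aryl ring on the carbon between the pyrimidine nitrogens keeps its own methyl, sitting next to C5. Here is the whole thing: `[Rh+2:2]<-1<-2<-3<-4(<-[n:4]5c(ncc6ccc(nc56)C)-c5cccc([cH:5]5)C)(<-[cH]5[cH]4[cH]1[cH]2[cH-]53)[O:1]C(C)=[O:6]>>[Rh+2:2]<-1<-2<-3<-45(<-[n:4]6c7c(ccc(C)n7)cnc6-c6cccc(C)[c:5]65)(<-[cH-]5[cH]1[cH]4[cH]2[cH]35)<-[O:1]=C(C)[OH:6]`

As drawn, the step is a metalation of an aromatic carbon by rhodium, with the proton passed to a bound carboxylate. Everything below follows that single move, and the other groups keep their partners throughout. The source of energies and geometries is the neural network potential OrbMol v2.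

First, the metal. The ligands on Rh2 at the start include cyclopentadienyl and acetate, and N4 joins them. The acetate holds on through O1 alone, which leaves O6 as its free oxygen. H5 sits on C5, the aryl carbon between the ring junction and the methyl-bearing carbon.

Now the atoms that move. By the drawing, Rh2-C5 and H5-O6 form, and C5-H5 breaks. Read together, H5 travels from C5 to O6 while Rh2 takes over C5, and that builds a new chelate ring running through N4 and C5. The acetate ends up as acetic acid, held on Rh2 through O1, now its carbonyl oxygen. The system is a cation with one charge, taken without a counterion. Opening the carboxylate chelate comes before this step and is not in the barrier.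

The drawing leaves some things open. How near is C5 to Rh2 at the outset? How far along is the hydrogen at the saddle point, and along what line does it travel? Does O1 stay on the metal the whole way? What does the step cost, and where does it end?

Carbon and metal first. At the start C5 touches Rh2, a contact that is not drawn. Before the step Rh2-C5 is 2.43 Å, at the transition state 2.21 Å, after the step 2.04 Å.

Then the hydrogen in transit, caught between its old and new partners. Before the step C5-H5 is 1.09 Å, at the transition state 1.26 Å. At the saddle point H5-O6 is 1.42 Å, after the step 0.98 Å. The angle C5-H5-O6 is 165° at the transition state.

Last, the rest of the metal's surroundings, starting with the oxygen that stays on throughout. At the transition state Rh2-O1 measures 2.07 Å; it is 2.03 Å before the step and 2.14 Å after the step. The angle O1-Rh2-C5 is 101° at the transition state. At the saddle point the angle N4-Rh2-C5 is 78°, after the step 79°.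

OrbMol v2 aims to copy ωB97M-V/def2-TZVPD; a small network trained at this level on like steps corrected the electronic energies. Time for the energies, then. Gas-phase electronic energy is meant, counted from the first minimum. The path runs over a saddle point 5.4 kcal/mol above the start. The barrier comes from one starting conformer. The step ends 13.9 kcal/mol below its start, and the product side then faces an activation barrier of 19.3 kcal/mol for the way back. Two caveats go in my margin. The electronic energies include no zero-point energy, while a hydrogen moves in this step. The earlier and later steps of the cycle were not calculated.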